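The bonds to break, read from `COC(=O)[C@H:6]1[CH2:7][C:4](=O)[O:9]1>>COC(=O)[CH:6]=[O:9].O=[C:4]=[CH2:7]`, are C7-C6 and O9-C4. The step drawn here, read from left to right, is a [2+2] cycloreversion of a beta-lactone to a ketene and a carbonyl compound. The left side is one molecule, `COC(=O)[C@H:6]1[CH2:7][C:4](=O)[O:9]1`: a four-membered ring of three carbons and one oxygen, with a methyl ester group as its one side chain. The right side holds two molecules. `COC(=O)[CH:6]=[O:9]` is the carbonyl compound, an aldehyde whose carbonyl carbon is C6 and whose oxygen is O9, and `[CH2:7]=[C:4]=O` is the ketene, with C7 as its methylene end and C4 as its carbonyl carbon. C7-C6 is a carbon-carbon single bond, and O9-C4 is the single bond from the ring oxygen to the lactone carbonyl carbon. On the right, C6-O9 rises to a double bond and C7-C4 rises to a double bond; no pair of atoms unbonded on the left is bonded on the right. On the left, C6 bears the ester group and one hydrogen and is a stereocentre; the right side has no stereocentre. Everything here is at B3LYP-D3(BJ)/def2-SVP in the gas phase, the geometries and harmonic frequencies too; the two reaction energies told here are taken between the separate, relaxed molecules of the two sides, as the product side's energy less the reactant side's; the class is one in which one molecule becomes two; each species counts as an ideal gas at 1 atm, 298.15 K. This step's reaction energy: 34.6 kcal/mol in electronic energy, 17.3 kcal/mol in free energy; the correction is -17.3 kcal/mol. One molecule ends as two, so vibration has turned into free motion: the entropy term alone comes to -13.2 kcal/mol; the rest of the correction, -4.1 kcal/mol, is zero-point energy and thermal enthalpy. Over 8,144 computed steps of every class in which one molecule becomes two (up to 24 non-hydrogen atoms), the corrections centre on a median of -15.1 kcal/mol, with four in five between -17.1 kcal/mol and -13.3 kcal/mol; without a class to go by, the estimate is the electronic reaction energy less 15.1 kcal/mol, give or take 2.0 kcal/mol. The margin is too narrow for some kinds of splitting, though, which take off about 18 kcal/mol. Set apart as this class, 167 counted steps show a median correction of -17.5 kcal/mol, with -18.4 kcal/mol to -16.9 kcal/mol for four in five; this step's own correction lies inside that range. On a further step of the class the estimate of the reaction energy in free energy is its electronic reaction energy less 17.5 kcal/mol, give or take 0.9 kcal/mol (how far that range reaches from its median); such a margin covers the correction alone and says nothing of how accurate either reaction energy is. For this step the coarser estimate is 19.5 kcal/mol, the computed value 17.3 kcal/mol: 2.2 kcal/mol away, outside the coarser rule's margin of 2.0 kcal/mol. The class's rule, worked likewise: 34.6 kcal/mol less 17.5 kcal/mol gives 17.1 kcal/mol, 0.2 kcal/mol from the computed 17.3 kcal/mol, inside the class's margin of 0.9 kcal/mol; the nearer estimate is the class's.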